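Picture what the forecaster thought on first seeing `N[c:3]1[cH:4][c:2](O)[nH][c:7]1O` beside `N[C:3]1=[CH:4][C:2]2(O)N[C:7]12O`. The forecaster reasoned that a flat five-membered ring would have to bend until the two carbons flanking the ring nitrogen could reach each other. It reasoned that the stabilisation of the cyclic pi system would be given up entirely. The forecaster expected two small fused rings to be made at once, and it thought that both bridgehead carbons would have to go from planar to pyramidal. What about the substituents? The forecaster thought the two hydroxyl groups and the amino group should trim the cost somewhat. The barrier was still expected to be very high, and the product was expected to lie a long way above the reactant. From that last thought came the look of the transition state. The forecaster argued that a step costing so much energy should have a transition state that resembles the product. It pictured the ring already bent there, with the forming contact expected to sit between its separation in the flat ring and the final single-bond length.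

Now read the drawings yourself before any number comes in. C7 and C2 each carry a hydroxyl group and each is bonded to the ring nitrogen. C3 bears the amino group and C4 a hydrogen. Only one bond is new as drawn: C7-C2 forms. In the product you find a three-membered ring made of C2, the nitrogen and C7. It shares its C7-C2 edge with a four-membered ring made of C7, C3, C4 and C2.

How high is the climb? A convention comes before the answer: energies are given in electronic energy at B3LYP-D3(BJ)/def2-SVP in the gas phase, unless something else is named, and a barrier is counted from the minimum at the reactant end of the path. For this ring closure the calculation finds an 84.1 kcal/mol barrier in electronic energy above the minimum at the reactant end of the path at B3LYP-D3(BJ)/def2-SVP in the gas phase. Set against that number, the blind forecast of 66.0 kcal/mol for the barrier in electronic energy above the minimum at the reactant end of the path at B3LYP-D3(BJ)/def2-SVP in the gas phase lies 18.1 kcal/mol under the calculated value. At the far end of the path you meet a reaction energy in electronic energy between the minima at the two ends of the path at B3LYP-D3(BJ)/def2-SVP in the gas phase that comes to 70.0 kcal/mol.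

Where do the two carbons stand at the top? The optimised saddle point has C7-C2 at 1.88 Å at the transition state, and the closed bicycle has C7-C2 at 1.47 Å at the product end of the path. The blind forecast of 1.95 Å for C7-C2 at the transition state is 0.07 Å longer than the calculated value and counts as a hit.

How far has the new bond come by then? One note on the measure: the bond orders are of Wiberg's kind, in the IAO basis and the charges are IAO charges. The computed structure shows a C7-C2 bond order of 0.58 at the transition state, and C7-C2 has made 60% of its change in bond order. Around the four-membered ring you read a C7-C3 bond order of 0.95, a C3-C4 bond order of 1.68 and a C2-C4 bond order of 0.98. As for the course of the path, the path runs in one stage. On the place of the saddle point along it, the blind forecast that the transition state would be late does not hold: this is a central transition state.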